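`CC(=O)[N-:9]/[N+:1](C)=[N:8]/C.C/[CH:3]=[CH:6]/C>>CC(=O)[N:9]1[N:1](C)[N:8](C)[C@H:3](C)[C@H:6]1C`

`CC(=O)[N-:9]/[N+:1](C)=[N:8]/C.C/[CH:3]=[CH:6]/CC#N>>CC(=O)[N:9]1[N:1](C)[N:8](C)[C@H:3](C)[C@H:6]1CC#N`

The two reactions drawn here belong to one class: read from left to right, each is a 1,3-dipolar cycloaddition of an azimine to an alkene.

The single change between the two structures is the group on C6: a methyl group in the methyl member, a cyanomethyl group in the cyanomethyl member. Everything else is common to both. The azimine is a chain of three nitrogen atoms: N9 bears an acetyl group and the formal negative charge, N1 bears a methyl group and the formal positive charge, and N8 bears a methyl group and is joined to N1 by a double bond. The alkene has its double bond between C3 and C6, and C3 bears a methyl group. In each member two bonds form, N8-C3 and N9-C6, and no bond breaks. N8-N1 drops to a single bond, and so does C3-C6. The changed group stands directly on C6, an atom that gains a bond; in the cyanomethyl member the cyano group is attached to the methylene carbon on C6. Each product is an uncharged ring of five atoms, N9, N1, N8, C3 and C6, joined by single bonds. The acetyl group remains on N9, and methyl groups remain on N1, N8 and C3.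

Both members' barriers are counted from the separated molecules; gaps of 1.0 kcal/mol or less are left uncalled; the geometries come from B3LYP-D3(BJ)/def2-SVP for both levels; all barriers here are electronic energies in the gas phase. Where a member can go endo or exo, its endo transition state is the one taken; the exo paths are not compared here.

The barriers at B3LYP-D3(BJ)/def2-SVP are 7.9 kcal/mol for the methyl member and 6.7 kcal/mol for the cyanomethyl member: the cyanomethyl member has the lower one, by 1.2 kcal/mol.

At ωB97M-V/def2-TZVP the calculation gives 15.4 kcal/mol for the methyl member and 14.4 kcal/mol for the cyanomethyl member; at 1.0 kcal/mol apart the two are too close to call.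

Going from B3LYP-D3(BJ)/def2-SVP to ωB97M-V/def2-TZVP, the barrier of the methyl member moves by +7.5 kcal/mol, that of the cyanomethyl member by +7.7 kcal/mol: the gap (the cyanomethyl member's barrier less the methyl member's) goes from -1.2 kcal/mol to -1.0 kcal/mol and so moves by 0.2 kcal/mol.

With 189 pairs of 162 reactions of this class counted, barriers move by 7.7 kcal/mol in the median, gaps by 0.8 kcal/mol, each taken without its sign; in eight of ten pairs the gap moves by 1.4 kcal/mol at most; counted over the 117 pairs whose gap is called at B3LYP-D3(BJ)/def2-SVP: the same order at ωB97M-V/def2-TZVP in 91, the other order in none, too close to call in 26; this pair is one of those counted.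

Should a further pair of this class come up, take the gap at B3LYP-D3(BJ)/def2-SVP as the estimate of the gap at ωB97M-V/def2-TZVP, usually to within 1.4 kcal/mol; the barriers themselves move at least twice as far: 7.7 kcal/mol in the median against 0.8 kcal/mol; none of these numbers says how accurate either level is.

With 0.2 kcal/mol, the move of this pair's gap lies within the 1.4 kcal/mol that eight of ten keep; and the order that is called at B3LYP-D3(BJ)/def2-SVP cannot be called at ωB97M-V/def2-TZVP.

How often such an estimate holds was counted on some computed cases of the class; for further cases it may hold less often.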